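Which groups sit on or next to the reacting atoms of `c1cc[n:7]cc1.CC(C)[C:6](=[O:9])[O:4][OH:3]>>c1cc[n+:7]([O-:3])cc1.CC(C)[C:6]([OH:9])=[O:4]`? The step drawn here, read from left to right, is an oxidation of a pyridine at nitrogen to its N-oxide by a peracid.

The pyridine is a six-membered ring with one nitrogen, N7. This nitrogen carries no substituent, and each of its two ring neighbours is a carbon bearing one hydrogen. In the peracid, C6 carries an isopropyl group, a double bond to O9 and a single bond to O4. O4 is joined to O3, and O3 bears H3.

Which bonds change between these atoms? N7-O3 forms and O3-O4 breaks. O3-H3 breaks and H3-O9 forms. C6-O9 drops to a single bond, and O4-C6 rises to a double bond.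

What is new in the products? In the ring product, N7 bears O3, with a formal positive charge on N7 and a formal negative charge on O3. The other product is a carboxylic acid, with the former H3 on O9 and O4 as its carbonyl oxygen.

Barriers from the separated molecules, in electronic energy, in the gas phase, on geometries optimised at B3LYP-D3(BJ)/def2-SVP. At B3LYP/def2-SVP this step's barrier is 15.0 kcal/mol, at B3LYP-D3(BJ)/def2-SVP 12.2 kcal/mol: a move by -2.8 kcal/mol. The moves of 58 steps computed alike in its class have the median -2.9 kcal/mol; eight of ten moves range from -5.2 kcal/mol to -2.7 kcal/mol: this step lies inside that span. For a next step of this class computed alike, add the class's median to its barrier at B3LYP/def2-SVP and allow 2.3 kcal/mol either way for the barrier at B3LYP-D3(BJ)/def2-SVP: eight of ten or more of the counted steps lay inside. The bare distance between this step's two barriers is 2.8 kcal/mol; the sum comes to 12.1 kcal/mol with the median, 0.1 kcal/mol away: within the allowance. The 58 steps counted do not include this step.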